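Right, I start at the reactant end of the path and read the drawing: `CC(=O)[C:9]#[N+:7][S-:4].C[CH:3]=[O:1]>>CC(=O)[C:9]1=[N:7][S:4][C@@H:3](C)[O:1]1`.

On the left stand two molecules. One holds a chain of three atoms, C9, N7 and S4, with an acetyl group on C9. C9-N7 is drawn as a triple bond. N7 carries a formal plus charge and S4 a formal minus charge. The other molecule is an aldehyde. Its C3 holds a methyl group and a hydrogen, and C3 is double-bonded to O1.

The step drawn here, read from left to right, is a 1,3-dipolar cycloaddition of a nitrile sulfide to a carbonyl group.

Now the right side. The product drawn holds a five-membered ring. Going round it I meet C9, N7, S4, C3 and O1, and then C9 again. The formal charges are gone. S4 ends bonded to N7 and C3. O1 ends bonded to C3 and C9. C9 holds three neighbours: N7, O1 and the carbon of the acetyl group. C3 has become a stereocentre.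

So I can name the changes. Two bonds form: C9-O1 and S4-C3. C9-N7 is drawn double on the right. O1-C3 drops to a single bond.

I fix two conventions now. Energies are given in electronic energy at B3LYP-D3(BJ)/def2-SVP in the gas phase, unless something else is named, and a barrier is counted from the complex of the two partners. For the bonds, the bond orders are of Wiberg's kind, in the IAO basis.

I will watch two pairs of atoms along the path: C9 with O1, and S4 with C3. For these pairs, at 1% of the stretch of the path in which the bonds change the electronic energy at B3LYP-D3(BJ)/def2-SVP in the gas phase is 3.1 kcal/mol above the complex of the two partners, with C9-O1 at 2.49 Å (bond order 0.04), S4-C3 at 2.95 Å (0.09).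

I move on to the saddle point. Where does the transition state lie? The transition state comes at 48% of the stretch of the path in which the bonds change.

How high does it stand? The climb comes out as a 10.5 kcal/mol barrier in electronic energy above the complex of the two partners at B3LYP-D3(BJ)/def2-SVP in the gas phase. Right beside it stands an 11.6 kcal/mol barrier in electronic energy above the complex of the two partners at ωB97M-V/def2-TZVP//B3LYP-D3(BJ)/def2-SVP in the gas phase.

How far have the two forming bonds come at that point? The two forming bonds have made 34% of their change in bond order at the transition state, on average: by that measure (under 40% early, over 60% late) it is early; where it lies on the way, in per cent of the stretch, is another measure.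

I commit to that and keep walking. Along the path the bonds change in one stage.

I turn to C9-O1 and S4-C3 once more, and at 51% of the stretch of the path in which the bonds change the electronic energy at B3LYP-D3(BJ)/def2-SVP in the gas phase is 10.4 kcal/mol above the complex of the two partners, with C9-O1 at 1.90 Å (bond order 0.37), S4-C3 at 2.54 Å (0.39).

At 51% of that stretch the path is not yet at its end: the energy there lies 33.8 kcal/mol above the minimum at the product end of the path. The calculation gives a -23.4 kcal/mol reaction energy in electronic energy between the minima at the two ends of the path at B3LYP-D3(BJ)/def2-SVP in the gas phase. On the same geometries the more reliable ωB97M-V/def2-TZVP puts this step's reaction energy about 9 kcal/mol lower than B3LYP-D3(BJ)/def2-SVP does, which would make it about -32 kcal/mol.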